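A forecaster working blind has the drawn structures, the bonds that change, the level, the medium and the question, and it has no number from the calculation. The step as drawn is `[CH3:7][OH:3].COC(=O)C[N:8]=[C:9](C)C>>[CH2:7]=[O:3].COC(=O)C[NH:8][CH:9](C)C`. As drawn, from left to right, this step is an uncatalysed transfer of two hydrogens from an alcohol to an imine. Partner A is `[CH3:7][OH:3]`, which bears H3, O3, H7 and C7, and partner B is `COC(=O)C[N:8]=[C:9](C)C`, which bears N8 and C9. Partner A carries H7 on C7 and H3 on O3, and C7 and O3 are joined by a single bond. Partner B has a double bond between N8 and C9. C9 carries two methyl groups, and N8 carries a methylene group attached to a methyl ester group. Two bonds form and two break: H7-C9 and H3-N8 form, while H7-C7 and O3-H3 break. C7-O3 rises to a double bond, and C9-N8 drops to a single bond.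

The forecaster pictured both hydrogens moving at once through a cyclic arrangement of C7, H7, C9, N8, H3 and O3. It pictured H7 going as a hydride-like species from C7 to C9; it pictured H3 going as a proton from O3 to N8. The two methyl groups on C9 should make that carbon less electrophilic, and hydride delivery to it should be somewhat disfavoured. The ester group should lower the basicity of N8 slightly, which should leave the proton transfer a little less assisted. Partner A should be a poor hydride donor, since its carbonyl product should be the least stabilised of the simple carbonyls. The forecaster reasoned that a double hydrogen transfer with no catalyst or metal to polarise the pair would need a large reorganisation in a cyclic geometry. It concluded that all of this would push the barrier up. The forecaster expected a reaction close to thermoneutral, so the transition state should sit roughly midway between the two sides. It concluded that the transition state would be central. The forecaster reasoned that the hydride transfer would be somewhat more advanced than the proton transfer, since H7-C7 should be the harder bond to break. It inferred that the forming H7-C9 bond would already be well developed and that the breaking O3-H3 bond would be only modestly stretched.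

Energies are given in electronic energy with zero-point energy at ωB97M-V/def2-TZVP//B3LYP-D3(BJ)/def2-SVP in the gas phase, unless something else is named, and a barrier is counted from the separated molecules. Across the step the calculation gives a reaction energy of 0.2 kcal/mol in electronic energy with zero-point energy between the separate, relaxed molecules of the two sides at ωB97M-V/def2-TZVP//B3LYP-D3(BJ)/def2-SVP in the gas phase. A first figure for the climb is a barrier in electronic energy above the separated molecules at B3LYP-D3(BJ)/def2-SVP in the gas phase that comes to 16.3 kcal/mol. Next comes a barrier in electronic energy with zero-point energy above the separated molecules at ωB97M-V/def2-TZVP//B3LYP-D3(BJ)/def2-SVP in the gas phase that comes to 28.7 kcal/mol. The blind forecast of 38.0 kcal/mol for the barrier in electronic energy with zero-point energy above the separated molecules at ωB97M-V/def2-TZVP//B3LYP-D3(BJ)/def2-SVP in the gas phase lies 9.3 kcal/mol over the calculated value.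

Pulling the saddle point apart into its two partners shows where the energy goes. Partner A needs 72.4 kcal/mol of electronic energy to distort partner A into its transition-state shape at B3LYP-D3(BJ)/def2-SVP in the gas phase. Partner B needs 12.3 kcal/mol of electronic energy to distort partner B into its transition-state shape at B3LYP-D3(BJ)/def2-SVP in the gas phase. Between the two stands an electronic interaction energy of -68.5 kcal/mol between the two distorted partners at the transition state at B3LYP-D3(BJ)/def2-SVP in the gas phase.

The geometry comes next, beginning with the bond that delivers H7 to C9. The optimised structures have an H7-C9 distance of 1.11 Å at the product end of the path against an H7-C9 distance of 1.55 Å at the transition state. The forecast of 1.38 Å for H7-C9 is 0.17 Å shorter than the calculated value.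

On the oxygen side, the path starts from an O3-H3 distance of 0.98 Å at the reactant end of the path and passes through an O3-H3 distance of 1.47 Å at the transition state. The forecast of 1.12 Å for O3-H3 is 0.35 Å shorter than the calculated value.

The bond that H7 leaves has an H7-C7 distance of 1.11 Å at the reactant end of the path and an H7-C7 distance of 1.25 Å at the transition state. The bond that H3 enters has an H3-N8 distance of 1.02 Å at the product end of the path and an H3-N8 distance of 1.11 Å at the transition state.

The look of the transition state is a matter of bond orders. The bond orders are of Wiberg's kind, in the IAO basis and the charges are IAO charges, at B3LYP-D3(BJ)/def2-SVP. The two bonds at H3 have an O3-H3 bond order of 0.23 at the transition state and an H3-N8 bond order of 0.66. The two bonds at H7 have an H7-C7 bond order of 0.62 and an H7-C9 bond order of 0.29. The heavy-atom bonds have a C7-O3 bond order of 1.30 and a C9-N8 bond order of 1.37. O3-H3 has covered 71% of the way to its product bond order, and H3-N8 has covered 70% of the way to its product bond order. H7-C7 has covered 34% of the way to its product bond order, and H7-C9 has covered 32% of the way to its product bond order. The blind forecast that the hydride transfer would be more advanced than the proton transfer does not hold: the proton transfer is ahead. Along the path O3-H3 changes before H7-C7, and along the path H3-N8 changes before H7-C7. On average the four forming and breaking bonds stand at 52% of their change in bond order at the transition state. The structure has a synchronicity of 0.76 at the transition state. The blind forecast that the transition state would be central holds: the transition state is central.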